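`C/[CH:6]=[CH:9]/[CH:3]=[CH2:4].O=[N+]([O-])[CH:2]=[CH2:8]`

In all four members the same diene, `[CH2:4]=[CH:3]/[CH:9]=[CH:6]/C`, meets a monosubstituted alkene, and the groups around the reacting atoms can be read from the drawings. On the diene, C4 is an unsubstituted methylene end, whereas C6 carries the methyl group. On the alkene, C8 is a methylene end and C2 carries the one group that varies. The change for the nitro member is drawn as `C/[CH:6]=[CH:9]/[CH:3]=[CH2:4].O=[N+]([O-])[CH:2]=[CH2:8]>>C[C@H:6]1[CH:9]=[CH:3][CH2:4][C@@H:2]([N+](=O)[O-])[CH2:8]1`; the other three carry another group at that position.

C4-C2 and C6-C8 are the two new bonds, and the reacting atoms make up a ring of six atoms at the transition state. C3-C9 rises to a double bond; C4-C3, C9-C6 and C2-C8 each drops to a single bond.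

The varied group sits directly on a reacting atom, and the atom that joins it to C2 divides the members into two sets. In the nitro member's alkene, `C=C[N+](=O)[O-]`, that atom is a nitrogen with a formal positive charge, bonded to one oxygen with a formal negative charge and to one doubly bonded oxygen. In the other three it is a carbonyl carbon, and the third substituent on that carbon tells them apart: a dimethylamino nitrogen in the dimethylcarbamoyl member, `C=CC(=O)N(C)C`; a hydrogen in the formyl member, `C=CC=O`; a methoxy oxygen in the methoxycarbonyl member, `C=CC(=O)OC`.

From these structures the forecaster reasoned that the barrier would depend on how strongly the group on C2 pulled on the C2-C8 double bond. It reasoned that the nitro group would be by far the strongest acceptor and should give the smallest barrier. The forecaster thought that the formyl group would come next because nothing would donate into its carbonyl. The methoxycarbonyl group was expected to pull less because its oxygen should donate lone-pair density into the carbonyl. The forecaster argued that the nitrogen of the dimethylcarbamoyl group would donate more strongly still and that this group would be the weakest acceptor. The forecaster expected that the barriers would rise steadily from the nitro member through the formyl and methoxycarbonyl members to the dimethylcarbamoyl member.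

The next question is how high the four barriers stand. What follows is electronic energy at ωB97M-V/def2-TZVP on geometries from B3LYP-D3(BJ)/def2-SVP in the gas phase wherever nothing else is named, with each barrier counted from the separated molecules. As to the four barriers, the blind forecast that the barriers would rise in the order the nitro member, the formyl member, the methoxycarbonyl member and the dimethylcarbamoyl member holds as far as the calculation tells them apart: in rising order of the barrier in electronic energy above the separated molecules at ωB97M-V/def2-TZVP//B3LYP-D3(BJ)/def2-SVP in the gas phase: the nitro member, 15.2 kcal/mol; the formyl member, 17.0 kcal/mol, and the dimethylcarbamoyl member, 17.3 kcal/mol, and the methoxycarbonyl member, 17.3 kcal/mol, about the same. Across the series the calculation gives a range of 2.1 kcal/mol between the lowest and the highest value of the barrier in electronic energy above the separated molecules at ωB97M-V/def2-TZVP//B3LYP-D3(BJ)/def2-SVP in the gas phase in the series.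

Which other quantity changes from member to member? The energy of the whole step is the first to ask about. In the calculation the members stand in rising order of the reaction energy in electronic energy between the separate, relaxed molecules of the two sides at ωB97M-V/def2-TZVP//B3LYP-D3(BJ)/def2-SVP in the gas phase: the nitro member, -49.7 kcal/mol; the dimethylcarbamoyl member, -46.0 kcal/mol, and the methoxycarbonyl member, -45.2 kcal/mol, about the same; the formyl member, -43.9 kcal/mol.

Next come the two new bonds at the saddle point. The bond orders are of Wiberg's kind, in the IAO basis and the charges are IAO charges, at B3LYP-D3(BJ)/def2-SVP. For C4-C2 the optimised structures stand in rising order of the length of C4-C2 at the transition state: the methoxycarbonyl member, 2.37 Å, and the nitro member, 2.37 Å, and the dimethylcarbamoyl member, 2.38 Å, about the same; the formyl member, 2.46 Å. The other new bond comes out with a C6-C8 distance of 2.15 Å at the transition state of the nitro member, a C6-C8 distance of 2.12 Å at the transition state of the dimethylcarbamoyl member and a C6-C8 distance of 2.14 Å at the transition state of the methoxycarbonyl member. C6-C8 at the transition state of the formyl member, 2.09 Å, is shorter than C4-C2, 2.46 Å. In bond order, C4-C2 has made 25% of its change in bond order at the transition state of the formyl member, while C6-C8 has made 44% of its change in bond order. C6-C8 is further along than C4-C2 at the transition state of the formyl member. Turning to the nitro member, C4-C2 has made 26% of its change in bond order at the transition state of the nitro member, while C6-C8 has made 39% of its change in bond order. The transition state is early in all four members.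

One quantity remains, at the atom that carries the varied group. There the members stand in rising order of the charge on C2 at the transition state: the dimethylcarbamoyl member, -0.20 e, and the formyl member, -0.19 e, and the methoxycarbonyl member, -0.19 e, about the same; the nitro member, -0.11 e.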